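In the step `C[N+:7](=[CH2:8])[C-:5](C(=O)C(F)(F)F)[C:9](C(F)(F)F)=[O:6]>>C[N:7]1[CH2:8][O:6][C:9](C(F)(F)F)=[C:5]1C(=O)C(F)(F)F`, which bonds are new on the product side, which are gone, and how does the step stand in its class?

In the reactant, C8 is a methylene end, joined to N7 by a double bond, and N7 also carries a methyl group and C5. C5 bears two acyl groups, each a carbonyl group with a trifluoromethyl group on its carbon. One of these has the labels C9 for its carbonyl carbon and O6 for its oxygen; the other stands unlabelled on C5.

The step drawn here, read from left to right, is a ring closure of an acyl azomethine ylide to a 4-oxazoline.

The reactant is an open-chain molecule with a formal positive charge on N7 and a formal negative charge on C5. Read along the drawing, C8, N7, C5, C9 and O6 make up an unbranched chain, with C8 and O6 at its two ends. The new bond on the product side is C8-O6, which joins those ends. The product is a neutral molecule that holds a five-membered ring. In this ring C8 stands between N7 and O6, O6 between C8 and C9, and C5 between C9 and N7. N7 and C5 carry no formal charge in the product, and both sides hold the same atoms. N7-C8 drops to a single bond. C9-O6 drops to a single bond as well, and O6 is now a ring oxygen with two carbon neighbours. C5-C9 rises to a double bond inside the ring.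

By reaction energy is meant the difference between the reactant and the product, each at its lowest located minimum; all energies are electronic energies in the gas phase; one set of geometries, optimised at B3LYP-D3(BJ)/def2-SVP, serves both levels. This step's reaction energy is -6.9 kcal/mol at B3LYP/def2-SVP and -6.0 kcal/mol at B3LYP-D3(BJ)/def2-SVP: the reaction energy shifts by +0.9 kcal/mol. In this class, with 55 steps counted, shifts run from +0.4 kcal/mol to +1.7 kcal/mol in eight cases of ten, with a median of +1.0 kcal/mol; this step, one of those counted, lies inside that span. As to a further step of the class, the class's rule gives that step's reaction energy at B3LYP-D3(BJ)/def2-SVP as the one at B3LYP/def2-SVP plus 1.0 kcal/mol, give or take 0.7 kcal/mol, that span's farthest reach from its median; the margin is on the shift between the two levels alone, not on how accurate either level is; the margin, 0.7 kcal/mol, is more than half of the median's 1.0 kcal/mol: the rule tells which way the reaction energy shifts rather than by how much. This step by the rule: -6.9 kcal/mol plus 1.0 kcal/mol comes to -5.9 kcal/mol; the value computed at B3LYP-D3(BJ)/def2-SVP is -6.0 kcal/mol, a gap of 0.1 kcal/mol, inside the margin; without the median shift the two values lie 0.9 kcal/mol apart.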